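`C[C:4]([CH3:10])=[C:9](C)[N-:2][N+:8]#[C:1]c1cccc(Cl)c1`

The bond H10-C1 has to form and the bond H10-C10 has to break in `C[C:4]([CH3:10])=[C:9](C)[N-:2][N+:8]#[C:1]c1cccc(Cl)c1>>C[C:4](=[CH2:10])/[C:9](C)=[N:2]\[N:8]=[CH:1]\c1cccc(Cl)c1`. As drawn, from left to right, this step is a [1,6] shift of hydrogen from a methyl group, cis to the dipole on the far carbon of the vinyl group, to the nitrile carbon of an N-vinyl nitrile imine, giving an azine. This shift is one of two rival steps of this nitrile imine, and this calculation does not show it to beat the other, ring closure to a 4H-pyrazole.

Read the left side atom by atom. C10 is a methyl carbon on C4, and it holds three hydrogens, H10 among them. C4 carries a further methyl group and is double-bonded to C9. C9 carries a methyl group of its own and N2, which bears the formal negative charge. N2 is joined to N8, which bears the formal positive charge, and N8 is triple-bonded to C1. C1 holds no hydrogen and carries the chlorophenyl ring. The atoms C10, C4, C9, N2, N8 and C1 make a chain of six.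

On the right side, C1 carries the former H10 and C10 is a methylene end with two hydrogens. C10-C4 rises to a double bond. C9-N2 rises to a double bond. C4-C9 drops to a single bond. N8-C1 is drawn triple on the left and double on the right, N2-N8 is drawn single on both sides, and the formal charges on N2 and N8 are gone.

For the numbers along the way, energies are given in electronic energy at B3LYP-D3(BJ)/def2-SVP in the gas phase and a barrier is counted from the minimum at the reactant end of the path, unless something else is named. In the same way, bond orders are Wiberg bond orders in the IAO basis and charges are IAO charges.

Where do H10-C1 and H10-C10 stand on the way to the transition state? 25% into the stretch of the path in which the bonds change, the electronic energy at B3LYP-D3(BJ)/def2-SVP in the gas phase stands at 13.4 kcal/mol above the minimum at the reactant end of the path; H10-C1 is 1.77 Å long (bond order 0.11), H10-C10 is 1.13 Å long (0.83).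

Where does the transition state lie? The transition state lies at 49% of the stretch of the path in which the bonds change.

How long are H10-C1 and H10-C10 at that point? 49% into the stretch of the path in which the bonds change, the electronic energy at B3LYP-D3(BJ)/def2-SVP in the gas phase stands at 18.7 kcal/mol above the minimum at the reactant end of the path; H10-C1 is 1.41 Å long (bond order 0.40), H10-C10 is 1.32 Å long (0.52).

How high is this transition state? The calculation gives a barrier that comes to 18.7 kcal/mol in electronic energy above the minimum at the reactant end of the path at B3LYP-D3(BJ)/def2-SVP in the gas phase. Beside it stands a barrier that comes to 21.5 kcal/mol in electronic energy above the minimum at the reactant end of the path at ωB97M-V/def2-TZVP//B3LYP-D3(BJ)/def2-SVP in the gas phase.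

Is the transition state early, central or late? Early or late is judged here by the bond orders: on average the two forming and breaking bonds have come 44% of their way at the transition state (early under 40%, late over 60%), which makes it central; the place on the way, in per cent of the stretch, is a second measure. Along the path the bonds change in one stage.

On the far side of the transition state, what has become of H10-C1 and H10-C10? 77% into the stretch of the path in which the bonds change, the electronic energy at B3LYP-D3(BJ)/def2-SVP in the gas phase stands at 6.6 kcal/mol above the minimum at the reactant end of the path; H10-C1 is 1.11 Å long (bond order 0.82), H10-C10 is 1.80 Å long (0.09). From the point at 77% of that stretch the energy has 32.3 kcal/mol yet to fall to the minimum at the product end of the path. The whole step has a reaction energy of -25.7 kcal/mol in electronic energy between the minima at the two ends of the path at B3LYP-D3(BJ)/def2-SVP in the gas phase.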